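`CCO[C@H:9]1[O:6][O:3][O:7][CH2:1]1`

Start with the reacting carbons: C9 carries an ethoxy group and one hydrogen, and its ring neighbour C1 is a bare methylene. As drawn: `CCO[C@H:9]1[O:6][O:3][O:7][CH2:1]1>>[O+:7]([O-:3])=[CH2:1].CCO[CH:9]=[O:6]`. The step drawn here, read from left to right, is a cycloreversion of a primary ozonide to a carbonyl oxide and a carbonyl compound. The reactant `CCO[C@@H:9]1[CH2:1][O:7][O:3][O:6]1` is a five-membered ring with three oxygens in a row, O6, O3 and O7, closed by the two carbons. Two bonds break: C1-C9 and O3-O6. Two molecules come out of this. One is the carbonyl oxide `[CH2:1]=[O+:7][O-:3]`: C1-O7 rises to a double bond, with the formal positive charge on O7 and the formal negative charge on O3. The other is ethyl formate `CCO[CH:9]=[O:6]`: O6-C9 rises to a double bond. C9 is a stereocentre in the ring and is no longer one in the ester. Every barrier here is an electronic energy at B3LYP-D3(BJ)/def2-SVP; every structure stays as optimised in the gas phase; a solvent model changes the energy alone; barriers are heights above the reactant at its lowest located minimum. This step's barrier stands at 14.0 kcal/mol in the gas phase and at 13.1 kcal/mol in a conductor-like polarizable continuum model of toluene; the shift with the change of medium is -0.9 kcal/mol. In the class as counted, 32 steps, the shifts centre on a median of -1.6 kcal/mol, with eight of ten inside -1.8 kcal/mol to -1.2 kcal/mol; this step belongs to those counted and lies above that span. If a further step of this class is in question, the barrier in the gas phase less 1.6 kcal/mol serves as the estimate of the one in the conductor-like model of toluene; the margin on that is 0.4 kcal/mol, the span's greatest distance from the median; the margin is on the shift alone, not on how true the continuum model is. This step's barrier by the rule is 14.0 kcal/mol less 1.6 kcal/mol, which is 12.4 kcal/mol, and the calculation in the conductor-like model of toluene has 13.1 kcal/mol, so that 0.7 kcal/mol lies between the two, outside the margin; had nothing been taken off, 0.9 kcal/mol would lie between the two.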